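Which bonds have to be made and broken in `C/[C:9](=[N:3]\C1CC1)[N-:2][N+:5]#[C:6]c1ccc(Cl)cc1>>C[c:9]1[n:3](C2CC2)[c:6](-c2ccc(Cl)cc2)[n:5][n:2]1`? You need one new bond, C6-N3, and the drawing shows no bond that breaks outright. Now look at the left side. C9-N3 is drawn as a double bond, N2-C9 as a single bond and C6-N5 as a triple bond. On the right, these are bonds of a ring with five atoms: C9, N3, C6, N5 and N2. N3 carries the cyclopropyl group, C9 the methyl group and C6 the chlorophenyl group. As drawn, from left to right, this step is a ring closure of an N-imidoyl nitrile imine to a 4H-1,2,4-triazole.

Where do the structures of the path come from? The saddle point and the minima on both sides were optimised at B3LYP-D3(BJ)/def2-SVP, in gas phase, and each other level you meet today is a single point on those structures. Two questions are open. How high is the barrier to closing C6-N3? And how far does that number differ from level to level?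

For everything that comes now, the level is B3LYP-D3(BJ)/def2-SVP in the gas phase, the energies are given in electronic energy and a barrier is counted from the reactant at its lowest located minimum, unless something else is named. Start at the geometry's own level, where the calculation finds a barrier that comes to 5.0 kcal/mol above the reactant at its lowest located minimum, in electronic energy at B3LYP-D3(BJ)/def2-SVP in the gas phase. Keep the basis set and change the method, and the single point carries a barrier that comes to 7.6 kcal/mol above the reactant at its lowest located minimum, in electronic energy at B3LYP/def2-SVP//B3LYP-D3(BJ)/def2-SVP in the gas phase. Swap the basis set, and you read a barrier that comes to 3.6 kcal/mol above the reactant at its lowest located minimum, in electronic energy at B3LYP-D3(BJ)/6-31G(d)//B3LYP-D3(BJ)/def2-SVP in the gas phase. On that same basis set, another functional brings a barrier that comes to 5.8 kcal/mol above the reactant at its lowest located minimum, in electronic energy at M06-2X/6-31G(d)//B3LYP-D3(BJ)/def2-SVP in the gas phase. The remaining two levels share one basis set. One of them gives a barrier that comes to 5.2 kcal/mol above the reactant at its lowest located minimum, in electronic energy at PBE0-D3(BJ)/def2-TZVP//B3LYP-D3(BJ)/def2-SVP in the gas phase. The other gives a barrier that comes to 4.2 kcal/mol above the reactant at its lowest located minimum, in electronic energy at ωB97M-V/def2-TZVP//B3LYP-D3(BJ)/def2-SVP in the gas phase.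

What about the far end of the path? Take the levels in the same sequence. The step comes with a -53.3 kcal/mol reaction energy between the reactant and the product, each at its lowest located minimum, in electronic energy at B3LYP-D3(BJ)/def2-SVP in the gas phase. Next stands a -48.4 kcal/mol reaction energy between the reactant and the product, each at its lowest located minimum, in electronic energy at B3LYP/def2-SVP//B3LYP-D3(BJ)/def2-SVP in the gas phase. The swapped basis set brings a -56.1 kcal/mol reaction energy between the reactant and the product, each at its lowest located minimum, in electronic energy at B3LYP-D3(BJ)/6-31G(d)//B3LYP-D3(BJ)/def2-SVP in the gas phase. Its partner on that basis set brings a -62.1 kcal/mol reaction energy between the reactant and the product, each at its lowest located minimum, in electronic energy at M06-2X/6-31G(d)//B3LYP-D3(BJ)/def2-SVP in the gas phase. The remaining pair gives a -58.1 kcal/mol reaction energy between the reactant and the product, each at its lowest located minimum, in electronic energy at PBE0-D3(BJ)/def2-TZVP//B3LYP-D3(BJ)/def2-SVP in the gas phase. Its second member gives a -62.6 kcal/mol reaction energy between the reactant and the product, each at its lowest located minimum, in electronic energy at ωB97M-V/def2-TZVP//B3LYP-D3(BJ)/def2-SVP in the gas phase.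

Now back to the barrier, with the levels in the same sequence, all on the same geometries. Begin with the shared basis set: set against B3LYP-D3(BJ)/def2-SVP, B3LYP/def2-SVP//B3LYP-D3(BJ)/def2-SVP raises the barrier, counted from the reactant at its lowest located minimum, by 2.6 kcal/mol; both barriers are in electronic energy in the gas phase. Next, set against B3LYP-D3(BJ)/def2-SVP, B3LYP-D3(BJ)/6-31G(d)//B3LYP-D3(BJ)/def2-SVP lowers the barrier, counted from the reactant at its lowest located minimum, by 1.4 kcal/mol; both barriers are in electronic energy in the gas phase. With the other functional on that basis set, set against B3LYP-D3(BJ)/def2-SVP, M06-2X/6-31G(d)//B3LYP-D3(BJ)/def2-SVP moves the barrier, counted from the reactant at its lowest located minimum, by 0.8 kcal/mol: the two values count as about the same; both barriers are in electronic energy in the gas phase. Of the remaining pair, set against B3LYP-D3(BJ)/def2-SVP, PBE0-D3(BJ)/def2-TZVP//B3LYP-D3(BJ)/def2-SVP moves the barrier, counted from the reactant at its lowest located minimum, by 0.2 kcal/mol: the two values count as about the same; both barriers are in electronic energy in the gas phase. And for its second member, set against B3LYP-D3(BJ)/def2-SVP, ωB97M-V/def2-TZVP//B3LYP-D3(BJ)/def2-SVP moves the barrier, counted from the reactant at its lowest located minimum, by 0.8 kcal/mol: the two values count as about the same; both barriers are in electronic energy in the gas phase.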